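Given the step `C[C:9]([CH3:5])=[CH:3][CH-:6][N+:8]#[C:4]C#N>>C[C:9](=[CH2:5])/[CH:3]=[CH:6]\[N:8]=[CH:4]\C#N`, where does the transition state lie between its two ends?

The step drawn here, read from left to right, is a [1,6] shift of hydrogen from a methyl group, cis to the dipole on the far carbon of the vinyl group, to the nitrile carbon of a C-vinyl nitrile ylide, giving a 2-azatriene.

The drawn structures settle which bonds are at stake. H5 sits on C5, the carbon of one of the two methyl groups on C9. C9 is double-bonded to C3, and C3 is joined to C6, which bears the formal negative charge. C6 is joined to N8, which bears the formal positive charge. N8 leads on to C4, and C4 carries the cyano group. In the product, the former H5 stands on C4. H5-C5 breaks and H5-C4 forms. As drawn, C5-C9 rises to a double bond, C9-C3 drops to a single bond, C3-C6 rises to a double bond and N8-C4 drops from a triple to a double bond. The second methyl group stays on C9, and the cyano group stays on C4, the carbon that receives the hydrogen.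

What, then, does the saddle point look like, and how long are the two bonds to H5 there? The optimised structure has a single imaginary frequency of 1152i cm-1 and 1.40 Å for H5-C4 and 1.31 Å for H5-C5 at the transition state. The two ends of the path give the scale: the reactant has an H5-C5 distance of 1.11 Å at the reactant end of the path, and the product has an H5-C4 distance of 1.10 Å at the product end of the path.

The bond orders are of Wiberg's kind, in the IAO basis and the charges are IAO charges, at B3LYP-D3(BJ)/def2-SVP. How far has each of the two bonds to H5 come on this measure? H5-C4 stands at 44% of its change in bond order at the transition state, and H5-C5 stands at 46% of its change in bond order. At the transition state, H5-C5 and H5-C4 are about equally far along, and the calculation gives a synchronicity of 0.99 at the transition state. What of the chain between the two carbons? The saddle point has C5-C9 with a bond order of 1.26 at the transition state, C9-C3 with a bond order of 1.50 and C3-C6 with a bond order of 1.31. The position of this structure on the path can now be named: this is a central transition state. The path has a single stage.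

What happens to the charges on the three atoms of the shift as the saddle point is reached? The hydrogen has 0.14 e on H5 at the reactant end of the path and 0.14 e on H5 at the transition state. The methyl carbon has -0.40 e on C5 at the reactant end of the path and -0.35 e on C5 at the transition state. The carbon with the cyano group has -0.06 e on C4 at the reactant end of the path and -0.02 e on C4 at the transition state.

How high is the climb to this structure, and where does the step end? What follows is electronic energy at M06-2X/def2-TZVP on geometries from B3LYP-D3(BJ)/def2-SVP in the gas phase, with each barrier counted from the reactant at its lowest located minimum, wherever nothing else is named. The calculation puts the saddle point at a barrier of 17.0 kcal/mol above the reactant at its lowest located minimum, in electronic energy at M06-2X/def2-TZVP//B3LYP-D3(BJ)/def2-SVP in the gas phase. The path closes with a reaction energy of -24.0 kcal/mol between the reactant and the product, each at its lowest located minimum, in electronic energy at M06-2X/def2-TZVP//B3LYP-D3(BJ)/def2-SVP in the gas phase.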